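`c1ccc([C:2]#[N+:7][CH2-:1])cc1.c1coc([C:4]#[CH:8])n1`

A phenyl ring sits on C2 of one molecule and an oxazole ring on C4 of the other, and both of these carbons are reacting atoms: `c1ccc([C:2]#[N+:7][CH2-:1])cc1.c1coc([C:4]#[CH:8])n1>>c1ccc([C:2]2=[N:7][CH2:1][C:4](c3ncco3)=[CH:8]2)cc1`.

The step drawn here, read from left to right, is a 1,3-dipolar cycloaddition of a nitrile ylide to an alkyne.

The ylide, `[CH2-:1][N+:7]#[C:2]c1ccccc1`, has a chain of three reacting atoms: C2, N7 and C1. C2 is triple-bonded to N7, which bears a formal positive charge, and C1 is a methylene end with two hydrogens and a formal negative charge. The alkyne, `[CH:8]#[C:4]c1ncco1`, has its triple bond between C4 and C8. C8 is the terminal carbon and carries one hydrogen, while C4 holds the oxazole ring through the ring carbon that stands between oxygen and nitrogen.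

The product, `[CH:8]1=[C:4](c2ncco2)[CH2:1][N:7]=[C:2]1c1ccccc1`, is one neutral molecule with a five-membered ring made of C2, N7, C1, C4 and C8. Two bonds form. The new bond C2-C8 joins the phenyl-bearing end of the ylide to the terminal alkyne carbon, and the new bond C1-C4 joins the methylene end to the oxazole-bearing alkyne carbon. No bond breaks outright. C8-C4, a triple bond in the alkyne, is drawn as a double bond in the ring, and the carbon-nitrogen triple bond of the ylide is drawn as a double bond there too. The formal charges on N7 and C1 are gone. In the ring, the phenyl-bearing C2 and the oxazole-bearing C4 are both bonded to C8.

Throughout this class two molecules become one; everything here is at B3LYP-D3(BJ)/def2-SVP in the gas phase, the geometries and harmonic frequencies too; a reaction energy here is the product side's energy less the reactant side's, taken between the separate, relaxed molecules of the two sides; free energies are for ideal gases at 298.15 K, each species at 1 atm. This step's reaction energy: -100.1 kcal/mol in electronic energy, -80.6 kcal/mol in free energy; the correction is +19.5 kcal/mol. The entropy term alone comes to +15.2 kcal/mol: the product is one molecule where two moved and turned freely, and that motion is now vibration; beside the entropy term stands +4.3 kcal/mol of zero-point energy and thermal enthalpy. Whatever the class, over 22,021 computed steps in which two molecules become one, the largest with 28 non-hydrogen atoms, the median correction is +18.1 kcal/mol, four in five from +16.1 kcal/mol to +19.7 kcal/mol; for a step whose class is not counted, that gives: electronic reaction energy plus 18.1 kcal/mol, margin 2.0 kcal/mol. That margin comes from the classes counted, most of them cycloadditions, and does not hold for every class: many steps that join two molecules add only about 15 kcal/mol. Narrowed to this class (296 counted steps) the median correction is +19.5 kcal/mol and four in five fall between +18.7 kcal/mol and +20.5 kcal/mol; this step's own correction lies inside that range. For a further step of the class: add 19.5 kcal/mol to its electronic reaction energy to obtain the one in free energy; margin 1.0 kcal/mol (how far that range reaches from its median); what the margin covers is the correction's spread, not the error of a reaction energy. On this step the coarser rule gives -82.0 kcal/mol against -80.6 kcal/mol computed: 1.4 kcal/mol apart, inside the coarser rule's margin of 2.0 kcal/mol. The class's rule on this step: -100.1 kcal/mol plus 19.5 kcal/mol gives -80.6 kcal/mol, which is the computed value to the tenth; of the two the class's rule lands nearer.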